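`CC(C)[C@H]1[C@H]([N+](=O)[O-])[C@H:9]2[CH:8]=[N:1][C@@H:2]1[N:3]=[N:4]2`

Start with what hangs on the reacting carbons. C9 carries the azo nitrogen N4, and its ring neighbour bears the nitro group. C2 carries the other azo nitrogen, N3, and its ring neighbour bears the isopropyl group. C8 is double-bonded to N1, and N1 is joined to C2. Drawn out, the step is `CC(C)[C@H]1[C@H]([N+](=O)[O-])[C@H:9]2[CH:8]=[N:1][C@@H:2]1[N:3]=[N:4]2>>CC(C)[C@H]1[C@H]([N+](=O)[O-])[CH:9]=[CH:8][N:1]=[CH:2]1.[N:4]#[N:3]`.

The step drawn here, read from left to right, is a retro-Diels-Alder loss of dinitrogen from the bicyclic adduct of an azine and an alkene.

Two bonds break, C9-N4 and N3-C2. C9-C8 rises to a double bond and C2-N1 rises to a double bond, while N1-C8 drops to a single bond. N4-N3 leaves as the triple bond of dinitrogen.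

The forecaster reasoned that the new triple bond, the energy stored in the bicyclic framework and the conjugation in the new ring would outweigh the two carbon-nitrogen single bonds given up. For the climb, the forecaster expected both carbon-nitrogen bonds to stretch simultaneously with slight charge separation. The forecaster reasoned that the nitro group could ease any slight negative character developing at C9. The isopropyl group should do nothing to hinder the loosening of the bonds. The imine unit was thought to leave the forming diene partly preorganized. The forecaster concluded that the barrier should sit slightly below that of an unsubstituted bicyclic azo compound.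

Unless something else is named, an energy here is an electronic energy at ωB97M-V/def2-TZVP on geometries from B3LYP-D3(BJ)/def2-SVP in the gas phase and a barrier is counted from the reactant at its lowest located minimum.

The calculation puts the climb at a 10.1 kcal/mol barrier at ωB97M-V/def2-TZVP//B3LYP-D3(BJ)/def2-SVP in the gas phase, in electronic energy, above the reactant at its lowest located minimum. The blind forecast of 29.0 kcal/mol for the barrier in electronic energy above the reactant at its lowest located minimum at ωB97M-V/def2-TZVP//B3LYP-D3(BJ)/def2-SVP in the gas phase was 18.9 kcal/mol too high.

The minimum at the reactant end of the path is a starting point of its own, and from there the same saddle point stands at a 9.0 kcal/mol barrier at ωB97M-V/def2-TZVP//B3LYP-D3(BJ)/def2-SVP in the gas phase, in electronic energy, above the minimum at the reactant end of the path.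

Now the choice of method. Level after level on the same structures (the saddle point and the minima on both sides, from B3LYP-D3(BJ)/def2-SVP), the barrier in electronic energy above the reactant at its lowest located minimum in the gas phase reads 6.3 kcal/mol at B3LYP-D3(BJ)/def2-SVP, 6.6 kcal/mol at B3LYP/6-31G(d), 6.3 kcal/mol at B3LYP-D3(BJ)/6-31G(d) and 10.1 kcal/mol at ωB97M-V/def2-TZVP. Against the geometry's own level, from B3LYP-D3(BJ)/def2-SVP to B3LYP/6-31G(d)//B3LYP-D3(BJ)/def2-SVP the barrier, counted from the reactant at its lowest located minimum, moves by 0.3 kcal/mol: the two values count as about the same; both barriers are in electronic energy in the gas phase. On the same structures, from B3LYP-D3(BJ)/def2-SVP to B3LYP-D3(BJ)/6-31G(d)//B3LYP-D3(BJ)/def2-SVP the barrier, counted from the reactant at its lowest located minimum, moves by 0.0 kcal/mol: the two values count as about the same; both barriers are in electronic energy in the gas phase.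

The path ends with a reaction energy of -38.0 kcal/mol at ωB97M-V/def2-TZVP//B3LYP-D3(BJ)/def2-SVP in the gas phase, in electronic energy, between the minima at the two ends of the path. The same path has a reaction energy of -35.9 kcal/mol at B3LYP-D3(BJ)/def2-SVP in the gas phase, in electronic energy, between the minima at the two ends of the path. The whole step comes to a reaction energy of -34.7 kcal/mol at ωB97M-V/def2-TZVP//B3LYP-D3(BJ)/def2-SVP in the gas phase, in electronic energy, between the separate, relaxed molecules of the two sides. The blind forecast of -46.0 kcal/mol for the reaction energy in electronic energy between the separate, relaxed molecules of the two sides at ωB97M-V/def2-TZVP//B3LYP-D3(BJ)/def2-SVP in the gas phase was 11.3 kcal/mol too low.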